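I start with the drawn molecules. The alkene is `C/[CH:3]=[CH:8]/C1OCCO1`. C3 carries a methyl group. C8 carries a dioxolane ring, attached through the ring carbon between its two oxygens. Each alkene carbon also keeps one hydrogen, and the double bond is trans. The other partner is `[CH:7]#[N+:1][CH2-:6]`. Its heavy atoms run C7, N1, C6. C7 has one hydrogen and a triple bond to N1. N1 has a formal plus charge. C6 is a methylene end with a formal minus charge.

Now the fork. Both ends of that chain must bond to the alkene, and there are two ways to pair them. Path 2 pairs C7 with C8 and C6 with C3, as drawn in `[CH:7]#[N+:1][CH2-:6].C/[CH:3]=[CH:8]/C1OCCO1>>C[C@@H:3]1[CH2:6][N:1]=[CH:7][C@H:8]1C1OCCO1`. Its product is `C[C@@H:3]1[CH2:6][N:1]=[CH:7][C@H:8]1C1OCCO1`. Path 1 pairs C7 with C3 and C6 with C8. Its product is `C[C@@H:3]1[CH:7]=[N:1][CH2:6][C@H:8]1C1OCCO1`. Two bonds form on each path. On both, C3-C8 drops to a single bond and N1-C7 drops to a double bond. The products differ in where the carbon-nitrogen double bond sits: next to C8 in one, next to C3 in the other.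

Which pairing should have the lower barrier? The forecaster reasoned that C6 should attack the alkene carbon with the larger coefficient in the empty orbital. It reasoned that the methyl group should act as a weak donor and draw that orbital toward C3. It argued that the group on C8 should act as an inductive acceptor and push that orbital toward C3 as well. The forecaster expected that C6 would bond to C3 and that path 2 would have the lower barrier. The forecaster judged that both groups were weak and that this should limit the gap.

Energies now. What follows is electronic energy at ωB97M-V/def2-TZVP on geometries from B3LYP-D3(BJ)/def2-SVP in the gas phase, with each barrier counted from the separated molecules, wherever nothing else is named. The blind forecast that path 2 would have the lower barrier does not hold: the barrier in electronic energy above the separated molecules at ωB97M-V/def2-TZVP//B3LYP-D3(BJ)/def2-SVP in the gas phase on path 2, 7.8 kcal/mol, is higher than that on path 1, 6.7 kcal/mol. On the size of the gap, the blind forecast of 1.5 kcal/mol for the gap by which path 2 would lie below the other, both barriers taken in electronic energy above the separated molecules at ωB97M-V/def2-TZVP//B3LYP-D3(BJ)/def2-SVP in the gas phase, came out 2.6 kcal/mol too large.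

I fix the comparison of the two paths. Path 1 is favoured over path 2, of the paths computed, and the barrier in electronic energy above the separated molecules at ωB97M-V/def2-TZVP//B3LYP-D3(BJ)/def2-SVP in the gas phase of path 1 lies 1.1 kcal/mol below that of path 2. A second pair of barriers comes next. The barrier in electronic energy above the separated molecules at B3LYP-D3(BJ)/def2-SVP in the gas phase on path 1, 4.1 kcal/mol, is lower than that on path 2, 5.4 kcal/mol. Now the two products. The reaction energy in electronic energy between the separate, relaxed molecules of the two sides at ωB97M-V/def2-TZVP//B3LYP-D3(BJ)/def2-SVP in the gas phase on path 2, -77.1 kcal/mol, and that on path 1, -78.0 kcal/mol, are about the same.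

What do the saddle points look like? Bond orders are Wiberg bond orders in the IAO basis and charges are IAO charges, at B3LYP-D3(BJ)/def2-SVP. The transition state is early in both paths. The two paths are about the same in the mean share of their change in bond order that the two forming bonds have made and the synchronicity, all at the transition state. I take the forming bonds pair by pair. C6-C3 and C7-C8 are about equally far along at the transition state of path 2. C7-C3 and C6-C8 are about equally far along at the transition state of path 1.

What differs, then? The charges. I begin with the two carbons of the chain. The charge on C7 at the transition state of path 1, -0.13 e, is more negative than that at the transition state of path 2, -0.09 e. The charge on C6 at the transition state of path 1, -0.21 e, is more positive than that at the transition state of path 2, -0.25 e. The alkene carbons come next, with -0.16 e on C8 at the transition state of path 2 and -0.15 e on C3. Beside them stand -0.11 e on C3 at the transition state of path 1 and -0.20 e on C8.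

Does the charge on C6 at the transition state go along with the barrier?

In this pair the lower barrier in electronic energy above the separated molecules at ωB97M-V/def2-TZVP//B3LYP-D3(BJ)/def2-SVP in the gas phase goes with the less negative charge on C6 at the transition state.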